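The drawing, `CC(=O)[CH:6]=[N+:8]=[N-:7].C[C:9]#[C:5]C1CCC1>>CC(=O)[C@@H:6]1[N:8]=[N:7][C:9](C)=[C:5]1C1CCC1`, puts an acetyl group and one hydrogen on C6, and N8 and N7 run on from that carbon as a chain. On the alkyne, C9 carries a methyl group and C5 carries a four-membered carbon ring. On the right, C6 keeps its acetyl group and its hydrogen, and a ring of five atoms has closed through C6, N8, N7, C9 and C5. Two bonds form, C6-C5 and N7-C9. C6-N8 drops to a single bond, and C5-C9 is drawn triple on the left and double on the right. The step drawn here, read from left to right, is a 1,3-dipolar cycloaddition of a diazo compound to an alkyne.

How high is the climb to the saddle point? Is that height one number, or does it move with the kind of energy, the level and the medium?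

For a starting point, unless the sentence names something else, read every energy as electronic energy at ωB97M-V/def2-TZVP on geometries from B3LYP-D3(BJ)/def2-SVP in the gas phase and every barrier as measured from the separated molecules. On that footing the step needs an 18.9 kcal/mol barrier in electronic energy above the separated molecules at ωB97M-V/def2-TZVP//B3LYP-D3(BJ)/def2-SVP in the gas phase. With zero-point energy counted in, the step shows a 20.0 kcal/mol barrier in electronic energy with zero-point energy above the separated molecules at ωB97M-V/def2-TZVP//B3LYP-D3(BJ)/def2-SVP in the gas phase. Enthalpy brings a 19.4 kcal/mol barrier in enthalpy above the separated molecules at ωB97M-V/def2-TZVP//B3LYP-D3(BJ)/def2-SVP in the gas phase. The next kind of energy, free energy, comes out as a 33.9 kcal/mol barrier in free energy (harmonic, 1 atm) above the separated molecules at ωB97M-V/def2-TZVP//B3LYP-D3(BJ)/def2-SVP in the gas phase. Treating the low modes after Grimme, the calculation arrives at a 34.0 kcal/mol barrier in free energy (low modes after Grimme, 1 atm) above the separated molecules at ωB97M-V/def2-TZVP//B3LYP-D3(BJ)/def2-SVP in the gas phase.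

The standard state of a free energy for dissolved molecules is the reference concentration at which each species is counted, a molar figure in place of a gas pressure. On that molar footing the step has a 32.0 kcal/mol barrier in free energy (harmonic, 1 M) above the separated molecules at ωB97M-V/def2-TZVP//B3LYP-D3(BJ)/def2-SVP in the gas phase, and with the Grimme treatment of low modes it has a 32.1 kcal/mol barrier in free energy (low modes after Grimme, 1 M) above the separated molecules at ωB97M-V/def2-TZVP//B3LYP-D3(BJ)/def2-SVP in the gas phase. The same comparison can be made at the level of the geometries. There, the barrier, counted from the separated molecules, moves by 0.5 kcal/mol when enthalpy takes the place of electronic energy at B3LYP-D3(BJ)/def2-SVP in the gas phase: the two values count as about the same. At that level too, the barrier, counted from the separated molecules, rises by 13.1 kcal/mol when free energy (harmonic, 1 M) takes the place of electronic energy at B3LYP-D3(BJ)/def2-SVP in the gas phase.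

What happens when the geometries stay and the method changes? Side by side, the barrier in electronic energy above the separated molecules in the gas phase, always with the saddle point and the minima on both sides as optimised at B3LYP-D3(BJ)/def2-SVP, comes to 14.6 kcal/mol at B3LYP-D3(BJ)/def2-SVP, 13.2 kcal/mol at B3LYP-D3(BJ)/6-31G(d), 21.2 kcal/mol at M06-2X/def2-TZVP, 17.9 kcal/mol at ωB97X-D/def2-SVP and 18.9 kcal/mol at ωB97M-V/def2-TZVP. Taken one at a time against the geometry's own level, in electronic energy in the gas phase, the change from B3LYP-D3(BJ)/def2-SVP to B3LYP-D3(BJ)/6-31G(d)//B3LYP-D3(BJ)/def2-SVP lowers the barrier, counted from the separated molecules, by 1.4 kcal/mol. Two further comparisons of that sort stand beside it: in electronic energy in the gas phase, the change from B3LYP-D3(BJ)/def2-SVP to M06-2X/def2-TZVP//B3LYP-D3(BJ)/def2-SVP raises the barrier, counted from the separated molecules, by 6.6 kcal/mol, and in electronic energy in the gas phase, the change from B3LYP-D3(BJ)/def2-SVP to ωB97X-D/def2-SVP//B3LYP-D3(BJ)/def2-SVP raises the barrier, counted from the separated molecules, by 3.3 kcal/mol.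

What does a continuum solvent do to the same saddle point? For one solvent, the barrier, counted from the separated molecules, rises by 1.8 kcal/mol on the way from the gas phase into a conductor-like polarizable continuum model of toluene, at B3LYP-D3(BJ)/def2-SVP, in electronic energy, and the barrier, counted from the separated molecules, rises by 2.3 kcal/mol on the way from the gas phase into the SMD (solvation model based on density) continuum model of toluene, at B3LYP-D3(BJ)/def2-SVP, in electronic energy. The second solvent gives its own pair: the barrier, counted from the separated molecules, rises by 3.3 kcal/mol on the way from the gas phase into a conductor-like polarizable continuum model of acetonitrile, at B3LYP-D3(BJ)/def2-SVP, in electronic energy, and the barrier, counted from the separated molecules, rises by 3.4 kcal/mol on the way from the gas phase into the SMD (solvation model based on density) continuum model of acetonitrile, at B3LYP-D3(BJ)/def2-SVP, in electronic energy.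

Where does the step lead once the ring has closed? The step has a -37.7 kcal/mol reaction energy in electronic energy between the minima at the two ends of the path at B3LYP-D3(BJ)/def2-SVP in the gas phase. The step also has a -42.5 kcal/mol reaction energy in electronic energy between the minima at the two ends of the path at ωB97M-V/def2-TZVP//B3LYP-D3(BJ)/def2-SVP in the gas phase.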